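In `CC[C@@H:6](C)[C:4](=O)[CH:8]=[N+:2]=[N-:9]>>CC[C@@H:6](C)[CH:8]=[C:4]=O.[N:2]#[N:9]`, the carbonyl carbon C4 is bonded to two reacting carbons: C6, which bears a hydrogen, a methyl group and an ethyl group, and C8, which bears a hydrogen and the diazo group. As drawn, from left to right, this step is a Wolff rearrangement. The reactant `CC[C@@H:6](C)[C:4](=O)[CH:8]=[N+:2]=[N-:9]` is a diazo ketone: C8 is doubly bonded to N2, which carries the formal positive charge, and N2 is doubly bonded to the terminal N9, which carries the formal negative charge. The C8-N2 bond breaks, the C6-C4 bond breaks, and C6-C8 is the new bond. C4-C8 rises to a double bond, and N2-N9 becomes the triple bond of dinitrogen `N#N`. The organic product `CC[C@@H:6](C)[CH:8]=[C:4]=O` is a ketene, in which C4 bears oxygen and C8 through two double bonds. Geometries from B3LYP-D3(BJ)/def2-SVP; on them electronic energies in the gas phase, barriers from the reactant at its lowest located minimum. The barrier of this step: 42.1 kcal/mol at B3LYP-D3(BJ)/def2-SVP; 37.3 kcal/mol at B3LYP-D3(BJ)/def2-TZVP; the move, -4.8 kcal/mol. Among the 107 steps of its class computed alike the median move is -5.7 kcal/mol; between -6.2 kcal/mol and -4.9 kcal/mol lie eight of ten: this step lies over the upper end of that span. The barrier at B3LYP-D3(BJ)/def2-TZVP of a next step computed alike is estimated by its barrier at B3LYP-D3(BJ)/def2-SVP with the class's median added, give or take 0.8 kcal/mol: of the steps counted, eight of ten or more bear that out. With nothing added this step's barriers at B3LYP-D3(BJ)/def2-SVP and at B3LYP-D3(BJ)/def2-TZVP lie 4.8 kcal/mol apart; the sum with the median, 36.4 kcal/mol, is 0.9 kcal/mol off, outside the allowance. This step is one of the 107 steps counted.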